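Student: If I keep one saddle point and change the level of theory, what happens to its barrier?

Tutor: Let us take one step and begin with the drawing: `[H]/N=[CH:1]\[C:3](N)=[C:5]=N>>[H]/N=[CH:5]/[C:3](N)=[C:1]=N`. In the reactant, C1 carries H1 and a doubly bonded nitrogen. C3, the middle carbon, carries an amino group and is joined to both C1 and C5. C5 carries no hydrogen and is doubly bonded to C3 and to a nitrogen. In the product, the former H1 is bonded to C5. So the C5-H1 bond forms and the C1-H1 bond breaks. C3-C1 rises to a double bond, and C3-C5 drops to a single bond. The hydrogen passes from one neighbour of C3 to the other, and at the saddle point the reacting atoms form a ring of four atoms.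

The saddle point and the minima on both sides were optimised at B3LYP-D3(BJ)/def2-SVP. The levels B3LYP/def2-SVP and ωB97M-V/def2-TZVP are single points on those geometries. What does the dispersion term do to the barrier for this hydrogen shift? What happens on going to ωB97M-V/def2-TZVP? And how high is the barrier at each level?

First, the convention: unless something else is named, an energy here is an electronic energy at B3LYP-D3(BJ)/def2-SVP in the gas phase, and a barrier is counted from the minimum at the reactant end of the path.

Take the shifts now, beginning with the dispersion term. At B3LYP-D3(BJ)/def2-SVP, in electronic energy, the D3(BJ) dispersion term moves the barrier, counted from the minimum at the reactant end of the path, by 0.3 kcal/mol, which counts as about the same. The remaining level brings a shift of its own: set against B3LYP-D3(BJ)/def2-SVP, ωB97M-V/def2-TZVP//B3LYP-D3(BJ)/def2-SVP raises the barrier, counted from the minimum at the reactant end of the path, by 5.8 kcal/mol, both in electronic energy in the gas phase.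

Now the barriers themselves, in the same order of levels: on the geometries optimised at B3LYP-D3(BJ)/def2-SVP, the saddle point's and those of the minima on both sides, the barrier in electronic energy above the minimum at the reactant end of the path in the gas phase comes to 50.3 kcal/mol at B3LYP-D3(BJ)/def2-SVP, 50.0 kcal/mol at B3LYP/def2-SVP and 56.1 kcal/mol at ωB97M-V/def2-TZVP.

What separates the two ends of the path? For the geometry's own level, the calculation gives a reaction energy of -2.3 kcal/mol in electronic energy between the minima at the two ends of the path at B3LYP-D3(BJ)/def2-SVP in the gas phase. Beside it stands a reaction energy of -2.5 kcal/mol in electronic energy between the minima at the two ends of the path at B3LYP/def2-SVP//B3LYP-D3(BJ)/def2-SVP in the gas phase. The third entry is a reaction energy of -1.8 kcal/mol in electronic energy between the minima at the two ends of the path at ωB97M-V/def2-TZVP//B3LYP-D3(BJ)/def2-SVP in the gas phase.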